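`COC(OC)/[N:7]=[CH:4]/[CH:9]=[CH:2]\[O:8][SiH:5](C)C`

How high is the barrier when the silyl group passes from O8 to N7, and how far does that height differ from one surrounding to another?

Start with the bonds to be made and broken in `COC(OC)/[N:7]=[CH:4]/[CH:9]=[CH:2]\[O:8][SiH:5](C)C>>COC(OC)[N:7](/[CH:4]=[CH:9]\[CH:2]=[O:8])[SiH:5](C)C`: N7-Si5 forms and O8-Si5 breaks. Those are the only two bonds that appear or vanish outright. The rest of the change is a matter of bond order along the backbone. C4-C9 rises to a double bond, and C2-O8 rises to a double bond. N7-C4 drops to a single bond, and C9-C2 drops to a single bond.

Now read the reactant `COC(/[N:7]=[CH:4]/[CH:9]=[CH:2]\[O:8][SiH:5](C)C)OC` atom by atom. N7 carries a dimethoxymethyl group and is joined by a double bond to C4, and that end is an imine. C4 is joined by a single bond to C9, C9 by a double bond to C2, and C2 by a single bond to O8, which carries Si5. That end is a silyl enol ether. As drawn, C4 and O8 stand on the same side of the double bond between C9 and C2. Si5 bears one hydrogen and two methyl groups and keeps all three, and the dimethoxymethyl group keeps its bonds as well. So O8, C2, C9, C4 and N7 make a chain of five atoms, with silicon at one end of it in the reactant and at the other end in the product `COC(OC)N(/C=C\C=O)[SiH](C)C`.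

Read the product the same way. N7 has three single bonds, to C4, to Si5 and to the dimethoxymethyl carbon. C4 and C9 share a double bond, and C2 and O8 make up an aldehyde group. Count the electron pairs: three of them relocate along the chain, and each side of the arrow has two double bonds and no formal charge. The drawn structures leave open the height of the barrier.

Each number in a solvent rests on single points at the gas-phase geometries, in electronic energy at B3LYP-D3(BJ)/def2-SVP, and is set against the gas phase; the barrier is counted from the minimum at the reactant end of the path; up to 0.5 kcal/mol counts as about the same. For this passage of silicon, the calculation finds a barrier of 4.6 kcal/mol in the gas phase. For acetonitrile, the conductor-like model lowers the barrier by 0.6 kcal/mol; SMD lowers it by 0.7 kcal/mol. For toluene, the conductor-like model lowers the barrier by 0.3 kcal/mol; SMD lowers it by 0.2 kcal/mol: both count as about the same as in the gas phase. Acetonitrile and toluene leave the barrier about where the other does, 0.3 kcal/mol apart, both in the conductor-like model. Charges are IAO charges. The labelled atoms are the imine nitrogen N7, the backbone carbons C4, C9 and C2, the oxygen O8 and the silicon Si5, and at them N7-Si5 forms, O8-Si5 breaks, C4-C9 and C2-O8 each rise to a double bond, and N7-C4 and C9-C2 each drop to a single bond. Signs aside, the labelled atoms bear about as much charge at the transition state as at the reactant end of the path. Take 100 steps computed alike whose labelled atoms bear about as much charge, signs aside, at the transition state: acetonitrile in the conductor-like model lowers the barrier in 54 of them, leaves it about the same in 33 and raises it in 13; this step is among the 54 with the lower barrier; in SMD acetonitrile lowers this step's barrier.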